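`C/[C:8](=[N:5]\C(F)(F)F)[O:9][c:2]1ccccc1`

Notes on this step, for later use. Bonds to make and break: C2-N5 forms, C2-O9 breaks. The other two bonds change order in the same step: C8-N5 drops to a single bond, O9-C8 rises to a double bond. Reading the structures: the reactant `C/[C:8](=[N:5]\C(F)(F)F)[O:9][c:2]1ccccc1` carries the phenyl ring on O9, attached through C2, and the trifluoromethyl group on N5. C8 bears the methyl group and is double-bonded to N5. In the product `C[C:8](=[O:9])[N:5]([c:2]1ccccc1)C(F)(F)F` the phenyl ring sits on N5 through C2, N5 still holds the trifluoromethyl group, and C8 has its double bond to O9. So the phenyl group travels from O9 to N5, with one molecule going in and one coming out.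

The saddle point of this shift and the minima on both sides were optimised at B3LYP-D3(BJ)/def2-SVP; every other level here is a single point on those geometries. What is open: how high is the barrier at each level, how far apart do the levels put it, and what does the reaction energy come to at each? What follows is electronic energy at B3LYP-D3(BJ)/def2-SVP in the gas phase wherever nothing else is named, with each barrier counted from the reactant at its lowest located minimum.

Shifts come next, the barriers themselves behind them. One of the other levels is the geometry's own without its dispersion term. As computed, at B3LYP-D3(BJ)/def2-SVP, in electronic energy, the D3(BJ) dispersion term moves the barrier, counted from the reactant at its lowest located minimum, by 0.6 kcal/mol, which counts as about the same. The remaining level differs from the geometry's own in both parts of its name. The calculation finds that going from B3LYP-D3(BJ)/def2-SVP to M06-2X/6-31G(d)//B3LYP-D3(BJ)/def2-SVP, in electronic energy in the gas phase, raises the barrier, counted from the reactant at its lowest located minimum, by 5.8 kcal/mol.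

Now the barriers themselves, in the same order of levels, starting from the geometry's own. For this step, on the geometries optimised at B3LYP-D3(BJ)/def2-SVP, the saddle point's and those of the minima on both sides, the barrier in electronic energy above the reactant at its lowest located minimum in the gas phase comes to 45.6 kcal/mol at B3LYP-D3(BJ)/def2-SVP, 46.2 kcal/mol at B3LYP/def2-SVP and 51.4 kcal/mol at M06-2X/6-31G(d).

That leaves the two ends of the step, again in the same order of levels. The optimised structures give a reaction energy of -12.1 kcal/mol in electronic energy between the separate, relaxed molecules of the two sides at B3LYP-D3(BJ)/def2-SVP in the gas phase. Next in the row stands a reaction energy of -10.3 kcal/mol in electronic energy between the separate, relaxed molecules of the two sides at B3LYP/def2-SVP//B3LYP-D3(BJ)/def2-SVP in the gas phase. The final level in the row gives a reaction energy of -10.7 kcal/mol in electronic energy between the separate, relaxed molecules of the two sides at M06-2X/6-31G(d)//B3LYP-D3(BJ)/def2-SVP in the gas phase.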